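As drawn, a fluorine atom and an ester group sit on the two doubly bonded ring carbons, and each of these carbons has a methylene carbon as its other ring neighbour: `COC(=O)[C:9]1=[C:1](F)[CH2:5][C:4](=[O:7])[CH2:8]1>>COC(=O)[C:9]([C:1](F)=[CH2:5])=[CH2:8].[C-:4]#[O+:7]`. The step drawn here, read from left to right, is a cheletropic loss of carbon monoxide from a cyclic ketone to a diene.

The reactant `COC(=O)[C:9]1=[C:1](F)[CH2:5][C:4](=[O:7])[CH2:8]1` is a five-membered carbocycle, and its ring runs C9, C1, C5, C4, C8 and back to C9. C9 and C1 share the one carbon-carbon double bond of the ring. C9 bears the ester group, a methyl ester joined to the ring through its carbonyl carbon, and C1 bears the fluorine. C5 and C8 are the two methylene carbons, each with two hydrogens, and each is bonded to C4, the ketone carbon, which carries O7. C4 is the ring atom joined to neither C1 nor C9. C5 is bonded to the fluorine-bearing carbon and C8 to the ester-bearing carbon, so C5-C4 and C8-C4 are two different bonds.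

Two bonds break, C5-C4 and C8-C4, and both are ring bonds to the ketone carbon. No bond is drawn as forming. C4 departs with O7 as `[C-:4]#[O+:7]`, where C4-O7 is a triple bond in place of the double bond of the ketone. In the open chain `[CH2:5]=[C:1](F)[C:9](=[CH2:8])C(=O)OC`, C5-C1 rises to a double bond, C9-C8 rises to a double bond and C1-C9 drops to a single bond, and C5 and C8 are now methylene ends. The carbon-fluorine bond and the ester group are the same on both sides of the arrow.

Barriers from the reactant at its lowest located minimum, in electronic energy, in the gas phase, on geometries optimised at B3LYP-D3(BJ)/def2-SVP. This step's barrier reads 53.9 kcal/mol at M06-2X/def2-TZVP and 56.1 kcal/mol at ωB97M-V/def2-TZVP, a move by +2.2 kcal/mol. The 378 steps of its class computed alike show +2.4 kcal/mol in the median for that change, eight of ten between +2.0 kcal/mol and +2.7 kcal/mol: this step lies inside that span. The barrier at M06-2X/def2-TZVP with the class's median added came within 0.4 kcal/mol of the barrier at ωB97M-V/def2-TZVP in eight of ten or more of these steps: allow for as much on a next step of the class. For this step the sum is 56.3 kcal/mol and the barrier at ωB97M-V/def2-TZVP 56.1 kcal/mol: 0.2 kcal/mol apart, within the allowance.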